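How high is the barrier of this step, and which numbers can stand for that one saddle point? The reactant `COC[C@H:1]1[CH2:3][C:6](c2ccccc2)=[N:5]1` has a four-membered ring. C1 carries a methoxymethyl group and one hydrogen, C6 carries a phenyl group, C3 is the methylene group between them, and N5 is joined to C1 by a single bond and to C6 by a double bond. As drawn, the step is `COC[C@H:1]1[CH2:3][C:6](c2ccccc2)=[N:5]1>>COC/[CH:1]=[N:5]\[C:6](c1ccccc1)=[CH2:3]`. C3-C1 breaks, C3-C6 rises to a double bond, N5-C1 rises to a double bond, and C6-N5 drops to a single bond. As drawn, from left to right, this step is a four-electron ring opening of a 1-azetine.

How high does the saddle point between these two structures lie? What happens to that number when the kind of energy changes, and where does the count start? Barriers are counted from the reactant at its lowest located minimum; unless something else is named they are given in electronic energy, in the gas phase, at ωB97M-V/def2-TZVP//B3LYP-D3(BJ)/def2-SVP. The calculation places the saddle point at a barrier of 41.4 kcal/mol in electronic energy above the reactant at its lowest located minimum at ωB97M-V/def2-TZVP//B3LYP-D3(BJ)/def2-SVP in the gas phase.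

Zero-point energy is the energy of vibration that a molecule keeps even in its lowest vibrational state. With this term included, the step has a barrier of 39.5 kcal/mol in electronic energy with zero-point energy above the reactant at its lowest located minimum at ωB97M-V/def2-TZVP//B3LYP-D3(BJ)/def2-SVP in the gas phase. Going from electronic energy to electronic energy with zero-point energy at B3LYP-D3(BJ)/def2-SVP in the gas phase lowers the barrier, counted from the reactant at its lowest located minimum, by 1.9 kcal/mol. The next kind of energy gives a barrier of 39.5 kcal/mol in enthalpy above the reactant at its lowest located minimum at ωB97M-V/def2-TZVP//B3LYP-D3(BJ)/def2-SVP in the gas phase. Going from electronic energy to enthalpy at B3LYP-D3(BJ)/def2-SVP in the gas phase lowers the barrier, counted from the reactant at its lowest located minimum, by 2.0 kcal/mol. For the free energy, the computed value is a barrier of 39.7 kcal/mol in free energy (harmonic, 1 atm) above the reactant at its lowest located minimum at ωB97M-V/def2-TZVP//B3LYP-D3(BJ)/def2-SVP in the gas phase. Going from electronic energy to free energy (harmonic, 1 atm) at B3LYP-D3(BJ)/def2-SVP in the gas phase lowers the barrier, counted from the reactant at its lowest located minimum, by 1.8 kcal/mol. The treatment of the low modes comes next, with a barrier of 39.7 kcal/mol in free energy (low modes after Grimme, 1 atm) above the reactant at its lowest located minimum at ωB97M-V/def2-TZVP//B3LYP-D3(BJ)/def2-SVP in the gas phase. The standard state is the remaining choice here. One setting yields a barrier of 39.7 kcal/mol in free energy (harmonic, 1 M) above the reactant at its lowest located minimum at ωB97M-V/def2-TZVP//B3LYP-D3(BJ)/def2-SVP in the gas phase, and the other yields a barrier of 39.7 kcal/mol in free energy (low modes after Grimme, 1 M) above the reactant at its lowest located minimum at ωB97M-V/def2-TZVP//B3LYP-D3(BJ)/def2-SVP in the gas phase.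

From where else can the count begin? All these barriers start from the reactant at its lowest located minimum. The minimum at the reactant end of the path is a starting point of its own, and counting from there gives a barrier of 41.4 kcal/mol in electronic energy above the minimum at the reactant end of the path at ωB97M-V/def2-TZVP//B3LYP-D3(BJ)/def2-SVP in the gas phase.

Where does the step lead? Its product is `C=C(/N=C\COC)c1ccccc1`. The step has a reaction energy of 2.0 kcal/mol in electronic energy between the minima at the two ends of the path at B3LYP-D3(BJ)/def2-SVP in the gas phase. It also has a reaction energy of 5.9 kcal/mol in electronic energy between the minima at the two ends of the path at ωB97M-V/def2-TZVP//B3LYP-D3(BJ)/def2-SVP in the gas phase.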